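`C1N2[CH2:6][C@H:4]2[C@H:1]1[OH:9]`

How far is the barrier of this step corrected, and which way?

Six atoms make the ring at the saddle point, H9, H6, C6, C4, C1 and O9, and every bond that changes lies in it. The step is drawn as `C1N2[CH2:6][C@H:4]2[C@H:1]1[OH:9]>>[H][H].C(N1[CH:6]=[CH:4]1)[CH:1]=[O:9]`. A hydrogen-hydrogen bond forms, a carbon-carbon bond breaks, a carbon-hydrogen bond breaks, a hydrogen-oxygen bond breaks, a carbon-carbon single bond becomes a double bond and a carbon-oxygen single bond becomes a double bond: this step and the other members of its class, steps that start from one molecule, taken from two public data sets and computed anew, share this pattern of bonds. The sorting looks at the changing bonds and at which of them share an atom, at nothing beyond in the molecule; the members hold up to 8 non-hydrogen atoms.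

The reactant `[OH:9][C@H:1]1CN2[CH2:6][C@@H:4]12` is a single molecule with two rings that share the bond between the nitrogen and C4: a three-membered ring of the nitrogen, C6 and C4, and a four-membered ring of the nitrogen, C4, C1 and a methylene carbon. C6 is a second methylene carbon and carries H6 and one other hydrogen. C4 bears one hydrogen. C1 bears one hydrogen and the hydroxyl group O9-H9. C6-H6 breaks and O9-H9 breaks, and H9-H6 forms, which gives the hydrogen molecule `[H][H]`. C1-C4 breaks, and the four-membered ring opens. C6-C4 rises to a double bond, and O9-C1 rises to a double bond. The organic product `[O:9]=[CH:1]CN1[CH:6]=[CH:4]1` is new in two places: a three-membered ring with a carbon-carbon double bond, where C6 and C4 each bear one hydrogen, and an aldehyde group at C1, joined through the methylene carbon to the nitrogen.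

The two barriers told here count from the minimum at the reactant end of the path; in this class one molecule passes through the saddle point; all at B3LYP-D3(BJ)/def2-SVP in the gas phase, the geometries and harmonic frequencies too. No vibration is ever at rest; what all of them keep at absolute zero is the zero-point energy, and its change enters the barrier. This step's barrier: 93.5 kcal/mol in electronic energy, 85.3 kcal/mol with zero-point energy; the correction is -8.2 kcal/mol. The class is counted over 41 steps: their median correction is -7.3 kcal/mol, and four in five of them fall between -8.4 kcal/mol and -6.2 kcal/mol; the step told here lies inside that range. To estimate a further step of this class, take 7.3 kcal/mol off its electronic barrier and expect to be within 1.1 kcal/mol, as for at least four in five counted steps. Checked on this step itself: 86.2 kcal/mol from the rule, 85.3 kcal/mol from the calculation, a distance of 0.9 kcal/mol, inside the margin. This step's electronic barrier is better taken from ωB97M-V/def2-TZVP, which on the same geometries gives 103.1 kcal/mol.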